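Groups first, straight off the drawing: `Cl[C:4]#[N+:3][N-:2]c1ccccc1.Fc1cc(F)cc([C:5]#[N:1])c1>>Fc1cc(F)cc(-[c:5]2[n:2](-c3ccccc3)[n:3][c:4](Cl)[n:1]2)c1`. C4 carries a chlorine, N2 carries a plain phenyl ring, and C5 carries a phenyl ring with two fluorines, both meta to the cyano group. N1 and N3 carry no substituent on either side.

The step drawn here, read from left to right, is a 1,3-dipolar cycloaddition of a nitrile imine to a cyano group.

Left side, one molecule at a time. `Cl[C:4]#[N+:3][N-:2]c1ccccc1` is the nitrile imine: an open chain in which C4 is triple-bonded to N3 and N3 is bonded to N2, with a formal plus charge on N3 and a formal minus charge on N2. `[N:1]#[C:5]c1cc(F)cc(F)c1` is a difluorobenzonitrile: its cyano group is the triple bond between C5 and N1, with C5 attached to the ring and N1 at the open end.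

Right side: `Fc1cc(F)cc(-[c:5]2[n:1][c:4](Cl)[n:3][n:2]2-c2ccccc2)c1` is a single molecule with no formal charges, a triazole. Its five-membered ring runs C5, N2, N3, C4, N1 and back to C5, which makes three nitrogens and two carbons.

Two bonds are new on the product side. C4-N1 forms between the chlorine-bearing carbon of the nitrile imine and the nitrogen of the cyano group. N2-C5 forms between the phenyl-bearing nitrogen of the nitrile imine and the cyano carbon. No bond breaks as drawn. What is gone from the drawing is the triple bond in each partner: C4-N3 and N1-C5 are both ring bonds of the triazole. The formal charges on N3 and N2 are gone as well.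

The two levels differ in how the energy is computed, not in the structures: the geometries are those of B3LYP-D3(BJ)/def2-SVP; all energies are electronic energies in the gas phase; a reaction energy is the difference between the separate, relaxed molecules of the two sides. This step's reaction energy reads -75.9 kcal/mol at B3LYP/def2-SVP and -84.4 kcal/mol at B3LYP-D3(BJ)/def2-SVP: a shift of -8.5 kcal/mol. Over 76 counted steps of this class, the median shift is -6.4 kcal/mol, with eight of ten between -7.6 kcal/mol and -4.6 kcal/mol; among those counted, this step lies under that span. As to a further step of the class, the reaction energy at B3LYP-D3(BJ)/def2-SVP is estimated as the one at B3LYP/def2-SVP less 6.4 kcal/mol, give or take 1.8 kcal/mol (how far that span reaches from its median); the margin tells how well the one level can stand in for the other in this class, not how accurate either is. On this step: -75.9 kcal/mol less 6.4 kcal/mol gives -82.3 kcal/mol, against -84.4 kcal/mol at B3LYP-D3(BJ)/def2-SVP; the two values lie 2.1 kcal/mol apart, outside the margin; taken over unchanged, the value at B3LYP/def2-SVP would lie 8.5 kcal/mol from the one at B3LYP-D3(BJ)/def2-SVP.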